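What happens at the atoms when this nitrile sulfide meets this ketone, and what barrier does the step carry?

Good question; begin with what sits at the reacting atoms in `CC(=O)[C:9]#[N+:2][S-:5].CC[C:7](C1CC1)=[O:3]>>CC[C@@:7]1(C2CC2)[C:9](C(C)=O)=[N:2][S:5][O:3]1`: an acetyl group stands on C9, while an ethyl group and a cyclopropyl group stand on C7. The step drawn here, read from left to right, is a 1,3-dipolar cycloaddition of a nitrile sulfide to a carbonyl group. This way round is one of two ways in which these two partners could add; calculation alone does not settle which way such partners take in an experiment.

In the nitrile sulfide, C9 is triply bonded to N2, and N2 is bonded to S5; the drawing places a formal positive charge on N2 and a formal negative charge on S5. The ketone has its carbonyl group at C7, double-bonded to O3. Two bonds form: C9-C7 joins the two carbons, and S5-O3 joins the sulfur to the carbonyl oxygen. C7-O3 drops to a single bond. C9-N2, drawn triple in the nitrile sulfide, is drawn double in the product. The formal charges are gone from the product, whose five-membered ring runs C7, C9, N2, S5, O3 and back to C7. C7 carries four different groups there, and the product is drawn with one configuration at that atom.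

All barriers rest on electronic energies from B3LYP-D3(BJ)/def2-SVP; every structure stays as optimised in the gas phase; a solvent model changes the energy alone; the zero of every barrier is the separated molecules. This step has a barrier of 15.5 kcal/mol in the gas phase and one of 17.4 kcal/mol in a conductor-like polarizable continuum model of toluene: the change of medium shifts the barrier by +1.9 kcal/mol. In the class as counted, 52 steps, the barrier shifts by a median of +1.9 kcal/mol, in eight of ten steps by +1.2 kcal/mol to +2.7 kcal/mol; this step is not one of the counted; it lies within that span; such counts kept out most steps for which a remark of their own is given, as one is above. If a further step of this class is in question, add 1.9 kcal/mol to the value in the gas phase, and the result estimates that step's barrier in the conductor-like model of toluene; the margin on that is 0.8 kcal/mol, the span's greatest distance from the median; the margin tells how well the one medium's barrier can stand in for the other's, nothing on the continuum model's accuracy. Put to this step, the rule gives 15.5 kcal/mol plus 1.9 kcal/mol, or 17.4 kcal/mol: to the tenth the barrier computed in the conductor-like model of toluene; the barrier in the gas phase, left as it is, lies 1.9 kcal/mol from the value computed in the conductor-like model of toluene.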